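Start at the ethyl group of `CCN1CCN(C(=O)c2ccc(-n3n[cH:7][c:3](-[c:5]4[c:1]([CH3:8])cc(C#N)c[cH:6]4)[c:2]3O)nc2)CC1`, case A. That ethyl sits on a nitrogen of a piperazine ring, and the far nitrogen of the ring carries an amide carbonyl that leads on to a pyridine ring. The pyridine is bonded through a ring nitrogen to a pyrazole, and C3 of the pyrazole is bonded to C5 of a benzene ring with a nitrile opposite C5. Around C5-C3 of case A, C1 bears a methyl group, C6 bears a hydrogen, C2 bears a hydroxy group and C7 bears a hydrogen. The energies and structures are those of OrbMol v2, a neural network potential.

The next drawing begins at an allyl group: `C=CCc1cc[c:9]([O:12]C)[c:10](-[c:11]2[c:13](O)c(CN3CCC(N)CC3)cc(CC=C)[cH:16]2)[cH:15]1`, case B. This allyl sits on a benzene ring, and going round that ring brings you to C10, which is bonded to C11 of a second benzene ring. The second ring carries another allyl group and a methylene arm to the nitrogen of a piperidine ring, whose far carbon bears an amino group. Of the four atoms beside the axis of case B, C13 bears a hydroxy group, C16 bears a hydrogen, C9 bears a methoxy group and C15 bears a hydrogen.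

The last drawing begins at an amidine: `[H]/N=C(\N)c1ccc2[nH]c(-c3cc([C@H](CC(=O)O)C(=O)O)[cH:22][c:21](-[c:24]4[c:18]([CH3:17])ccc[cH:23]4)[c:20]3O)nc2c1`, case C. The amidine sits on the benzene half of a benzimidazole, and the imidazole carbon between the ring nitrogens is bonded to another benzene ring. That ring also holds a side chain with a pair of carboxylic acid groups, and its C21 is bonded to C24 of a terminal benzene ring. Next to the axis of case C, C18 bears a methyl group, C23 bears a hydrogen, C20 bears a hydroxy group and C22 bears a hydrogen. In each the step is the passage of two linked aromatic rings through a common plane.

Your question fits in one line: how do the barriers of these three rank? Take them in turn, watching which neighbours meet.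

Hold the pyrazole still and swing the benzene ring about C5-C3. At the saddle point C1 of case A faces C7 and C6 faces C2. The angle between the two ring planes of case A moves from about 40° through 0° at the saddle to about 40°. Where C1 of case A passes C7, H8···H7 closes to 2.12 Å in the transition structure. Barriers start from the starting form, in gas-phase electronic energy. The path here crosses a saddle point 1.9 kcal/mol above the start for case A. A single starting conformer stands behind each barrier. The end of case A lies at 0.0 kcal/mol against the start, which counts as level.

Now hold the methoxy-bearing ring still and swing its partner about C10-C11. At the transition state C9 of case B faces C16 and C15 faces C13. The twist of one ring against the other of case B is about 55° in the first minimum, 1° at the transition state and about 55° in the second minimum. Where C9 of case B passes C16, the nearest approach is O12···H16 at 1.94 Å. This path climbs to a saddle point 8.2 kcal/mol above the start for case B. The end minus the start of case B comes to 0.1 kcal/mol, and the two count as level.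

Finally, hold the ring with the acid side chain still and swing the terminal ring about C24-C21. In the flat form of case C C18 lines up with C22, and C23 with C20. The twist about C24-C21 of case C goes from about 65° in the first minimum to 0° in the transition structure and to about 70° in the second minimum. At the transition state, where C18 of case C meets C22, H17···H22 is down to 1.87 Å. The last path passes over a saddle point 13.2 kcal/mol above the start for case C. The end of case C lies at 0.7 kcal/mol against the start, which counts as level.

That gives the answer to your question. The barriers rise in the order case A, case B, case C. Look back at the drawings, though: the first has its piperazine and nitrile, the second its allyl groups and piperidine, the third its benzimidazole and acid side chain. These are different molecules, so a gap in barrier need not come from the axis alone. Keep in mind how the path was searched as well. One saddle point was found per molecule, and others may exist. One last note concerns the energies themselves. The potential aims to copy ωB97M-V in def2-TZVPD.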